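The forecaster in this case saw the structures, the bonds that change, the level, the medium and what was asked. It saw no energy, no length and no orbital of either partner, and no other number of the calculation.

The reaction as drawn is `CCC(=O)[N-:5][N+:4](C)=[CH2:7].CO[CH:3]=[CH2:6]>>CCC(=O)[N:5]1[N:4](C)[CH2:7][CH2:6][C@H:3]1OC`. As drawn, from left to right, this step is a 1,3-dipolar cycloaddition of an azomethine imine to an alkene. Partner A is `[CH2:7]=[N+:4](C)[N-:5]C(=O)CC`, which bears N4, N5 and C7, and partner B is `[CH2:6]=[CH:3]OC`, which bears C3 and C6.

In partner A, N5 carries the propanoyl group and a formal negative charge, while N4 carries a methyl group and a formal positive charge and is double-bonded to C7. In partner B, C3 carries the methoxy group and is double-bonded to the terminal carbon C6. Two bonds form, C7-C6 and N5-C3. The drawn double bonds C7-N4 and C6-C3 each drop to a single bond. The product is a five-membered ring that holds both nitrogen atoms.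

The forecaster reasoned that the propanoyl group on N5 would lower the unoccupied orbital of the dipole. It reasoned that the methoxy group would raise the occupied orbital of the alkene and concentrate it on C6. The forecaster concluded that the strongest frontier interaction would join C7 to C6 and that C7-C6 would be the shorter bond at the transition state. The forecaster argued that the oxygen on C3 would stabilise any positive charge there and that N5-C3 could stay long. The forecaster guessed a figure for each of the two distances. The forecaster judged the two partners to suit each other well and guessed a barrier above their complex on those terms. The forecaster reasoned that bond formation would be partial at the saddle point and that the two pi systems would stay largely intact. The forecaster concluded that the transition state would be central.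

What follows concerns one path and one transition state, the endo one. The optimised structure has C7-C6 at 2.08 Å at the transition state, and the forecast of 2.12 Å for C7-C6 was 0.04 Å too long, which counts as a hit. The other forming bond appears as N5-C3 at 2.51 Å. The forecast of 2.50 Å for N5-C3 was 0.01 Å too short, which counts as a hit. For scale, the calculation places C7-C6 at 1.53 Å at the product end of the path and N5-C3 at 1.45 Å.

How far the bonds have come at the saddle point is a question of bond order. The bond orders are of Wiberg's kind, in the IAO basis and the charges are IAO charges, at B3LYP-D3(BJ)/def2-SVP. On that scale, the saddle point carries a C7-C6 bond order of 0.45 at the transition state and an N5-C3 bond order of 0.19. Within the partners, the same structure holds a C7-N4 bond order of 1.34 and a C6-C3 bond order of 1.46. C7-C6 stands at 44% of its change in bond order, and N5-C3 stands at 19% of its change in bond order. On average the two forming bonds stand at 31% of their change in bond order. The blind forecast that the transition state would be central does not hold: this is an early transition state. The path runs in one stage, and along the path N5-C3 lags behind C7-C6.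

The energies are the remaining question. Here the level is ωB97X-D/def2-TZVP//B3LYP-D3(BJ)/def2-SVP in the gas phase, energies are told in free energy (low modes after Grimme, 1 atm) and a barrier is measured from the complex of the two partners, save where something else is named. The whole step carries a -34.8 kcal/mol reaction energy in free energy (low modes after Grimme, 1 atm) between the minima at the two ends of the path at ωB97X-D/def2-TZVP//B3LYP-D3(BJ)/def2-SVP in the gas phase. The gap from the HOMO of partner A to the LUMO of partner B at B3LYP-D3(BJ)/def2-SVP, 6.9 eV, is larger than the gap from the HOMO of partner B to the LUMO of partner A at B3LYP-D3(BJ)/def2-SVP, 4.6 eV. At the saddle point itself, the electronic distortion energy of partner B at B3LYP-D3(BJ)/def2-SVP in the gas phase, 10.1 kcal/mol, is smaller than that of partner A, 15.9 kcal/mol. Alongside these costs stands an electronic interaction energy of -23.8 kcal/mol between the two distorted partners at the transition state at B3LYP-D3(BJ)/def2-SVP in the gas phase.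

Two barriers can be read from the path. One is a barrier of 2.1 kcal/mol in electronic energy above the separated molecules at B3LYP-D3(BJ)/def2-SVP in the gas phase. The other is a barrier of 15.7 kcal/mol in free energy (low modes after Grimme, 1 atm) above the complex of the two partners at ωB97X-D/def2-TZVP//B3LYP-D3(BJ)/def2-SVP in the gas phase. The blind forecast of 21.0 kcal/mol for the barrier in free energy (low modes after Grimme, 1 atm) above the complex of the two partners at ωB97X-D/def2-TZVP//B3LYP-D3(BJ)/def2-SVP in the gas phase was 5.3 kcal/mol too high.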